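`C[C:2](C)([OH:7])[CH2:1][O:5]N>>C[C:2](C)([O:5]N)[CH2:1][OH:7]`

Of the hydroxyl oxygen, the oxygen of the aminooxy group and the two carbons that hold them, whose charge changes most on the way to the transition state?

As drawn, the chain is a tertiary alcohol carbon with two methyl groups, joined to a methylene carbon that holds an aminooxy group. The hydroxyl group and the aminooxy group trade places on these neighbouring carbons: C2-O5 and C1-O7 form, C2-O7 and C1-O5 break. The four reacting atoms make a ring of four at the transition state.

Reactant end of the path, transition state, product end: in that order, the labelled atoms' IAO charges, at B3LYP-D3(BJ)/def2-SVP, in e: C2 0.24, 0.29, 0.24; O7 -0.54, -0.64, -0.54; C1 -0.04, -0.01, -0.04; O5 -0.33, -0.50, -0.34.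

O5 is the oxygen of the aminooxy group, set between the amino nitrogen and the methylene carbon at the start, and on the way to the transition state O5 has become more negative by 0.17 e: the largest such shift among the labelled atoms.

Signs left aside, there is more charge on the labelled atoms at the transition state than at the reactant end of the path or at the product end.

Again reactant end, transition state, product end of the path: the Wiberg orders (IAO basis, at B3LYP-D3(BJ)/def2-SVP) of the bonds that change: C2-O5 0.03, 0.26, 0.92; C1-O7 0.03, 0.46, 0.98; C2-O7 0.94, 0.35, 0.03; C1-O5 0.96, 0.35, 0.03.

The synchronicity at the transition state is 0.80: it is counted over the bonds that form or break (C2-O5, C1-O7, C2-O7 and C1-O5), and 1 would mean that all of them have gone through the same share of their change in bond order.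

C1 is the methylene carbon, the one atom at which both C1-O7 and C1-O5 end. The transition state has a single imaginary frequency of 817i cm-1; of the stretching of the four forming and breaking bonds in that mode C1-O7 and C1-O5 make up the largest shares, 35% and 35%.

O5 keeps its bond to nitrogen throughout the drawing, and of the changing bonds it holds C1-O5 at the start and C2-O5 at the finish. Reactant end of the path, transition state, product end: in that order, the sum of the Wiberg orders of the changing bonds that end at one atom: O5 (C2-O5 and C1-O5): 0.99, 0.61, 0.95, the transition state's the lowest of the three.

For this exchange of the two oxygen groups across the bond between the carbons, the calculation gives a barrier in electronic energy above the minimum at the reactant end of the path at ωB97M-V/def2-TZVP//B3LYP-D3(BJ)/def2-SVP in the gas phase that comes to 82.8 kcal/mol.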